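Let us put the whole step on the board: `Clc1cccc([C:3]#[N+:5][O-:4])c1.FC(F)(F)[C:9]#[C:6]C(F)(F)F>>FC(F)(F)[c:9]1[c:3](-c2cccc(Cl)c2)[n:5][o:4][c:6]1C(F)(F)F`. We begin on the left, with the groups around the reacting atoms. C3 carries a phenyl ring with a chlorine at the meta position, and it is triply bonded to N5. N5 bears a formal positive charge and is joined to O4, which bears a formal negative charge. In the other molecule, C9 and C6 are triply bonded to each other, and each carries a trifluoromethyl group, so the two alkyne carbons are alike as drawn. On the right, C3-C9 and O4-C6 are new bonds, so two bonds form. C3, N5, O4, C6 and C9 now make up a five-membered ring.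

The step drawn here, read from left to right, is a 1,3-dipolar cycloaddition of a nitrile oxide to an alkyne.

How high is the saddle point between these two ends? And how many numbers can carry the name of that barrier? We will take them one kind of energy at a time.

Here the level is ωB97M-V/def2-TZVP//B3LYP-D3(BJ)/def2-SVP in the gas phase, energies are told in electronic energy and a barrier is measured from the separated molecules, save where something else is named. We start from the bare electronic energy, where the calculation finds an 8.5 kcal/mol barrier in electronic energy above the separated molecules at ωB97M-V/def2-TZVP//B3LYP-D3(BJ)/def2-SVP in the gas phase.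

Zero-point energy is the vibrational energy that a molecule keeps even in its lowest vibrational state. With that term in place, we write down an 8.8 kcal/mol barrier in electronic energy with zero-point energy above the separated molecules at ωB97M-V/def2-TZVP//B3LYP-D3(BJ)/def2-SVP in the gas phase. Going from electronic energy to electronic energy with zero-point energy at B3LYP-D3(BJ)/def2-SVP in the gas phase moves the barrier, counted from the separated molecules, by 0.3 kcal/mol: the two values count as about the same.

Enthalpy is next on the board, with an 8.6 kcal/mol barrier in enthalpy above the separated molecules at ωB97M-V/def2-TZVP//B3LYP-D3(BJ)/def2-SVP in the gas phase. Going from electronic energy to enthalpy at B3LYP-D3(BJ)/def2-SVP in the gas phase moves the barrier, counted from the separated molecules, by 0.1 kcal/mol: the two values count as about the same.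

Now we turn to free energy, and the calculation arrives at a 21.3 kcal/mol barrier in free energy (harmonic, 1 atm) above the separated molecules at ωB97M-V/def2-TZVP//B3LYP-D3(BJ)/def2-SVP in the gas phase. Going from electronic energy to free energy (harmonic, 1 atm) at B3LYP-D3(BJ)/def2-SVP in the gas phase raises the barrier, counted from the separated molecules, by 12.8 kcal/mol.

Treating the low modes after Grimme, we come to a 22.5 kcal/mol barrier in free energy (low modes after Grimme, 1 atm) above the separated molecules at ωB97M-V/def2-TZVP//B3LYP-D3(BJ)/def2-SVP in the gas phase. Going from electronic energy to free energy (low modes after Grimme, 1 atm) at B3LYP-D3(BJ)/def2-SVP in the gas phase raises the barrier, counted from the separated molecules, by 14.0 kcal/mol.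

The standard state is the last thing we change. With harmonic modes, the new entry is a 19.4 kcal/mol barrier in free energy (harmonic, 1 M) above the separated molecules at ωB97M-V/def2-TZVP//B3LYP-D3(BJ)/def2-SVP in the gas phase. With the low modes after Grimme, the entry beside it is a 20.6 kcal/mol barrier in free energy (low modes after Grimme, 1 M) above the separated molecules at ωB97M-V/def2-TZVP//B3LYP-D3(BJ)/def2-SVP in the gas phase. Going from electronic energy to free energy (low modes after Grimme, 1 M) at B3LYP-D3(BJ)/def2-SVP in the gas phase raises the barrier, counted from the separated molecules, by 12.1 kcal/mol.

Where does the step lead? The path ends with a -77.6 kcal/mol reaction energy in electronic energy between the minima at the two ends of the path at B3LYP-D3(BJ)/def2-SVP in the gas phase. The calculation also gives a -83.5 kcal/mol reaction energy in electronic energy between the minima at the two ends of the path at ωB97M-V/def2-TZVP//B3LYP-D3(BJ)/def2-SVP in the gas phase.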